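In `C[B:1](C)[C@H:4]1[CH:8]=[CH:9][C:7](F)=[CH:6]1>>C[B:1](C)[C@@H:8]1[CH:4]=[CH:6][C:7](F)=[CH:9]1`, the bond B1-C8 has to form and the bond B1-C4 has to break. The step drawn here, read from left to right, is a [1,5]-sigmatropic shift of a boryl group around a cyclopentadiene ring. The two sides of this step are mirror images of one molecule, which a drawing without stereo marks does not show: the step is degenerate. The reactant is a five-membered carbon ring with one saturated ring carbon, C4, which bears B1 and one hydrogen. B1 carries two methyl groups. C4 has C8 and C6 as its ring neighbours. C8 bears one hydrogen and is double-bonded to C9, and C6 is double-bonded to C7, the ring carbon that bears the fluorine. C8-C9 drops to a single bond, C7-C6 drops to a single bond, C4-C6 rises to a double bond and C9-C7 rises to a double bond. New in the product is a saturated C8 bearing B1 and one hydrogen, and a C4 bearing one hydrogen and double-bonded to C6. On geometries from B3LYP-D3(BJ)/def2-SVP throughout: electronic energies in the gas phase, with barriers from the reactant at its lowest located minimum. This step's barrier is 4.6 kcal/mol at M06-2X/def2-TZVP and 5.7 kcal/mol at ωB97M-V/def2-TZVP: it moves by +1.1 kcal/mol. Computed alike, 92 steps of its class show a median move of +0.9 kcal/mol; eight of ten moves range from +0.1 kcal/mol to +1.4 kcal/mol: this step lies inside that span. Take what M06-2X/def2-TZVP gives for the barrier of a next step computed alike, add the class's median, and the result estimates the ωB97M-V/def2-TZVP barrier within an allowance of 0.8 kcal/mol: among the steps counted the allowance covered eight of ten or more. Left as they are, this step's two barriers are 1.1 kcal/mol apart; the sum with the median is 5.5 kcal/mol, 0.2 kcal/mol the distance left: within the allowance. The 92 steps counted do not include this step.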